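`CC[B:4](CC)[CH2:2]/[CH:7]=[CH:5]/OC(F)(F)F>>CC[B:4](CC)[C@@H:5](OC(F)(F)F)[CH:7]=[CH2:2]`

`CC[B:4](CC)[CH2:2]/[CH:7]=[CH:5]/C#N>>CC[B:4](CC)[C@@H:5](C#N)[CH:7]=[CH2:2]`

The pair shown is made of two reactions of a single class: from left to right as drawn, a 1,3-borotropic shift of an allylboron compound each time.

One group separates the two structures: C5 carries a trifluoromethoxy group, bonded through its oxygen, in the trifluoromethoxy member, and a cyano group, bonded through its carbon, in the cyano member. On the left-hand side of each reaction stands an allylboron compound, in which boron atom B4 is bonded to the methylene carbon C2, C2 to C7 by a single bond, and C7 to C5 by a double bond. On the right-hand side stands an isomer of that compound, with boron on the carbon that bears the varied group and a terminal alkene at the other end of the chain. The bond changes are common to both members. The B4-C5 bond forms, and the B4-C2 bond breaks. C2-C7 rises to a double bond, and C7-C5 drops to a single bond. On the right-hand side, C5 is drawn as a stereocentre with a specified configuration. The varied group stands on C5 on both sides, on an atom whose bonds change. On the left-hand side, C7 and C2 lie between C5 and B4. On the right-hand side, C5 is bonded directly to B4.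

Gas phase and electronic energy are common to the four reaction energies; two reaction energies within 1.0 kcal/mol of each other are too close to call; otherwise the more negative one is named as the lower; for both members the reaction energy is taken between the reactant and the product, each at its lowest located minimum, right-hand side less left-hand side; the four numbers rest on the structures optimised at B3LYP-D3(BJ)/def2-SVP.

At B3LYP/def2-SVP the trifluoromethoxy member shows a reaction energy of 1.0 kcal/mol, the cyano member one of 5.3 kcal/mol; the difference comes to 4.3 kcal/mol, and the lower value belongs to the trifluoromethoxy member.

The trifluoromethoxy member's reaction energy at B3LYP-D3(BJ)/def2-SVP amounts to 0.5 kcal/mol, the cyano member's to 3.0 kcal/mol; the two differ by 2.5 kcal/mol, with the trifluoromethoxy member the lower.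

Subtracting the trifluoromethoxy member's reaction energy from the cyano member's gives the energy of a formal exchange: the cyano member's reaction forwards, the trifluoromethoxy member's backwards.

The step from B3LYP/def2-SVP to B3LYP-D3(BJ)/def2-SVP changes the reaction energy of the trifluoromethoxy member by -0.5 kcal/mol and that of the cyano member by -2.3 kcal/mol; with its sign, the difference is +4.3 kcal/mol before and +2.5 kcal/mol after the change, 1.8 kcal/mol apart.

For 89 pairs from 90 reactions of the class, a pair's difference changes by a median of 1.5 kcal/mol, against 2.2 kcal/mol for a reaction energy alone, both as sizes; in eight pairs out of ten the change is 2.3 kcal/mol or less; 69 pairs can be ranked at B3LYP/def2-SVP, and at B3LYP-D3(BJ)/def2-SVP the ranking is unchanged in 67, reversed in none and lost, as too close, in 2; this pair was itself counted.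

In the case of one more pair from this class, take the difference as it stands at B3LYP/def2-SVP and use that value at B3LYP-D3(BJ)/def2-SVP: eight pairs out of ten stay within 2.3 kcal/mol; the lower member stays the lower in 67 of 69 pairs that can be ranked; single reaction energies are shifted more, but less than twice as much: 2.2 kcal/mol against 1.5 kcal/mol in the median; what is measured is the change of level, not the error of either level.

For this pair the rule is off by 1.8 kcal/mol, a miss within the 2.3 kcal/mol that covers eight pairs in ten; and the trifluoromethoxy member keeps the lower reaction energy from B3LYP/def2-SVP to B3LYP-D3(BJ)/def2-SVP.

How often such an estimate holds was counted on some computed cases of the class; for further cases it may hold less often.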